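Question: for the step `[H]/N=[C:4](\C)[N:9](C)[N:6](C)[NH2:7]>>C/[N:9]=[N:6]/C.[H]/N=[C:4](\C)[NH2:7]`, how high is the barrier, how long are C4-N7 and N6-N7 at the saddle point, and where on the path does the saddle point lie?

The forecaster pictured the amidine carbon C4 moving from one end of the chain of three nitrogen atoms to the other. As drawn, the reactant `[H]/N=[C:4](\C)[N:9](C)[N:6](C)[NH2:7]` carries C4 on N9, which is bonded to N6, and N6 bears the terminal amino nitrogen N7. The products are `C/[N:9]=[N:6]/C` and `[H]/N=[C:4](\C)[NH2:7]`. To get there, C4-N7 forms, N9-C4 breaks and N6-N7 breaks, while N9-N6 rises to a double bond. The reacting atoms C4, N9, N6 and N7 form a ring of four atoms at the transition state.

On the energy, the forecaster reasoned that trading a weak single bond between nitrogens for a double bond in the azo product should give the step a strong driving force. It reasoned that a four-centre shift would be electronically uncomfortable. The forecaster thought that the imine nitrogen could take up electron density while N7 approaches C4, and that the methyl groups on N9 and N6 would ease the departure of the azo fragment. Weighing these, the forecaster expected a climb that could still be made.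

On the geometry, the forecaster expected the new bond from N7 to C4 to be still long at the saddle point, since it thought the addition to the amidine carbon would be only partly advanced. The bond between N6 and N7 was expected to stretch readily, and the forecaster judged that it would be noticeably stretched but still unbroken. An exothermic step should have its saddle point before the midpoint, the forecaster argued, but it thought that the demand for bonds changing at once would pull the other way. The forecaster concluded that the transition state would be central.

Now the calculation, beginning with the geometry. The forming bond starts as a contact across the ring and ends as C4-N7 at 1.38 Å at the product end of the path. The optimised saddle point has C4-N7 at 1.54 Å at the transition state. On this length, the forecast of 1.95 Å for C4-N7 is 0.41 Å longer than the calculated value. The bond that C4 gives up is N9-C4 at 1.39 Å at the reactant end of the path, and the saddle point shows N9-C4 at 2.06 Å at the transition state. The second breaking bond begins as N6-N7 at 1.41 Å at the reactant end of the path and is found as N6-N7 at 1.55 Å at the transition state. The forecast of 1.75 Å for N6-N7 is 0.20 Å longer than the calculated value.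

The saddle point has a single imaginary frequency of 361i cm-1. Within that mode, N6-N7 makes up 63% of the stretching of the three forming and breaking bonds in the imaginary mode, and C4-N7 makes up 3% of the stretching of the three forming and breaking bonds in the imaginary mode.

How far has each bond come? A word on definitions: the charges are IAO charges and the bond orders are of Wiberg's kind, in the IAO basis, at B3LYP-D3(BJ)/def2-SVP. By this count, C4-N7 has made 70% of its change in bond order at the transition state, and N9-C4 has made 69% of its change in bond order. For the nitrogen-nitrogen bond that breaks, N6-N7 has made 18% of its change in bond order. Regarding the sequence, along the path N9-C4 changes before N6-N7, and the path has a single stage. Over the whole set, the three forming and breaking bonds have made 53% of their change in bond order on average at the transition state. Concerning the place of the saddle point, the blind forecast that the transition state would be central holds: the saddle point is central.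

The charges can be read in pairs. N9 carries -0.10 e on N9 at the reactant end of the path and -0.44 e on N9 at the transition state. N7 carries -0.47 e on N7 at the reactant end of the path and -0.18 e on N7 at the transition state.

Last, the energies, for which barriers are counted from the minimum at the reactant end of the path; unless something else is named they are given in electronic energy, in the gas phase, at ωB97M-V/def2-TZVP//B3LYP-D3(BJ)/def2-SVP. The step ends with a -14.5 kcal/mol reaction energy in electronic energy between the minima at the two ends of the path at ωB97M-V/def2-TZVP//B3LYP-D3(BJ)/def2-SVP in the gas phase. The climb to the four-membered saddle point comes out as a barrier of 67.9 kcal/mol in electronic energy above the minimum at the reactant end of the path at ωB97M-V/def2-TZVP//B3LYP-D3(BJ)/def2-SVP in the gas phase. For the height, the blind forecast of 34.0 kcal/mol for the barrier in electronic energy above the minimum at the reactant end of the path at ωB97M-V/def2-TZVP//B3LYP-D3(BJ)/def2-SVP in the gas phase lies 33.9 kcal/mol under the calculated value.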